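`C[C:5]1(C)[CH:4]=[CH:7][CH:6]=[CH:1][S:2]1>>C[C:5](C)=[CH:4]/[CH:7]=[CH:6]\[CH:1]=[S:2]`

`C[C:5]1(C)[S:2][CH:1]=[CH:6][CH:7]=[C:4]1c1ncco1>>C[C:5](C)=[C:4](c1ncco1)/[CH:7]=[CH:6]\[CH:1]=[S:2]`

Each of the two reactions drawn here, read from left to right, is a six-electron ring opening of a 2H-thiopyran, in which the bond from sulfur to the saturated ring carbon breaks, to an open-chain thiocarbonyl compound with a cis middle double bond.

The hydrogen member and the oxazol-2-yl member share the same six-membered ring: sulfur S2, the saturated carbon C5 with its two methyl groups, and the four carbons C4, C7, C6 and C1. S2 is bonded to C5 and to C1, and the ring holds two double bonds, C4-C7 and C6-C1. In both reactions one bond breaks, S2-C5, and no new connection between atoms forms. The remaining ring bonds are redrawn: S2-C1 rises to a double bond, C5-C4 rises to a double bond, and C7-C6 rises to a double bond, while C4-C7 drops to a single bond and C6-C1 drops to a single bond. Each product is a chain running S2, C1, C6, C7, C4, C5, with sulfur doubly bonded at one end and the two methyl groups on C5 at the other. The members differ at C4. In the hydrogen member, C4 carries a hydrogen atom. In the oxazol-2-yl member, it carries a five-membered ring with one oxygen and one nitrogen, joined through the carbon between them. C4 is directly bonded to C5, the carbon that loses its bond to S2, and the bond from C4 to this group stays as drawn.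

For either member a barrier is the height above the reactant at its lowest located minimum; at 1.0 kcal/mol or less a gap counts as too close to call; the level B3LYP-D3(BJ)/def2-SVP and the gas phase apply to every barrier here; no structure is optimised anew for the other kind of energy: geometries and harmonic frequencies are those of B3LYP-D3(BJ)/def2-SVP; 298.15 K and 1 atm, ideal gas, are the conditions of the free energies. In electronic energy the calculation gives 22.6 kcal/mol for the hydrogen member and 23.8 kcal/mol for the oxazol-2-yl member; the hydrogen member's is the lower by 1.2 kcal/mol. The hydrogen member's barrier stands at 21.0 kcal/mol and the oxazol-2-yl member's at 22.3 kcal/mol in free energy: the two lie 1.3 kcal/mol apart, and the hydrogen member has the lower barrier. Going from electronic energy to free energy, the barrier of the hydrogen member moves by -1.6 kcal/mol, that of the oxazol-2-yl member by -1.5 kcal/mol: the gap (the oxazol-2-yl member's barrier less the hydrogen member's) goes from +1.2 kcal/mol to +1.3 kcal/mol and so moves by 0.1 kcal/mol. Among 263 counted pairs that 242 reactions of the class form, by size, the median move is 1.6 kcal/mol for a barrier and 0.2 kcal/mol for a gap, and eight gaps of ten move by 0.7 kcal/mol or less; among the 160 pairs with a called gap in electronic energy the order is the same in free energy for 150, the other way round for none and too close to call for 10; this pair is one of those counted. With a further pair of the class in view, carry the gap over from electronic energy to free energy unchanged and allow 0.7 kcal/mol, which covers eight cases of ten; a single barrier is another matter: its median move, 1.6 kcal/mol, is at least twice the gap's, 0.2 kcal/mol; how true the harmonic treatment is lies outside these numbers. With 0.1 kcal/mol, the move of this pair's gap lies within the allowance of 0.7 kcal/mol; the hydrogen member has the lower barrier in electronic energy and in free energy alike: the order holds.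

How often such an estimate holds was counted on some computed cases of the class; for further cases it may hold less often.

B3LYP-D3(BJ)/def2-SVP puts the electronic barriers too low: on the same geometries ωB97M-V/def2-TZVP gives 30.9 kcal/mol for the hydrogen member and 30.7 kcal/mol for the oxazol-2-yl member. By those values the two barriers are too close to rank. In free energy, by the same corrections as above, they become 29.3 kcal/mol for the hydrogen member and 29.2 kcal/mol for the oxazol-2-yl member, so there the two barriers are too close to rank.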